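Reading the drawing first, for later me: `COC(=O)Cc1cc[c:9]([N:5]=[N+:7]=[N-:1])[n:2]c1>>COC(=O)Cc1cc[c:9]2[n:5][n:7][n:1][n:2]2c1`. The azide group N5, N7, N1 sits on C9 of a pyridine ring, and the ring nitrogen N2 stands right next to C9. The step drawn here, read from left to right, is an azide-tetrazole ring closure. In the reactant, N5 is the azide nitrogen bonded to C9, N7 is the middle nitrogen with the formal plus charge, and N1 is the terminal nitrogen with the formal minus charge. N1 has one neighbour there and N2 has two. The carbon para to C9 bears a methylene group that carries a methyl ester. One bond forms, N2-N1, and it joins the terminal azide nitrogen to the ring nitrogen. The product carries no formal charges as drawn. It has a five-membered ring of C9, N5, N7, N1 and N2, fused to the six-membered ring through the bond between C9 and N2. N2 has three neighbours in the product. C9-N5, a single bond in the reactant, and N7-N1, drawn double there, are both bonds of the five-membered ring in the product. Every structure stays as optimised in the gas phase; a solvent model changes the energy alone; every barrier here is an electronic energy at B3LYP-D3(BJ)/def2-SVP; each barrier stands above the reactant at its lowest located minimum. In the gas phase this step's barrier is 20.5 kcal/mol; in a conductor-like polarizable continuum model of acetonitrile it is 18.8 kcal/mol; the shift with the change of medium is -1.7 kcal/mol. Among the steps counted for the class, 414 in all, the shifts centre on a median of -1.2 kcal/mol, with eight of ten inside -1.8 kcal/mol to -0.5 kcal/mol; this step belongs to those counted and lies within that span. When a further step of the class is taken up, take 1.2 kcal/mol off the value in the gas phase, and the result estimates that step's barrier in the conductor-like model of acetonitrile, the margin being 0.7 kcal/mol, the span's greatest distance from the median; the margin takes up the spread of the shift: how near a continuum model comes to a real solvent is another matter; at 0.7 kcal/mol the margin is over half of the median's 1.2 kcal/mol: the rule says which way the barrier shifts rather than how far. Taking this step as the case, 20.5 kcal/mol less 1.2 kcal/mol is 19.3 kcal/mol; the barrier computed in the conductor-like model of acetonitrile is 18.8 kcal/mol, so that 0.5 kcal/mol lies between the two, inside the margin; had nothing been taken off, 1.7 kcal/mol would lie between the two.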